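Two groups on one amide nitrogen carry the reacting atoms in `c1c(C(=O)N(C)C)ccc(Sc2cc(C(Nc3ncc(cc3)Cl)=O)c([c:6]c2)N(C(c2ccc(cc2)/C(=N\[H])N(C)C)=O)C[CH:2]=[CH2:7])c1>>C(/N(C)C)(=N\[H])c1ccc(cc1)C(N1C[CH:2][CH2:7][c:6]2cc(cc(C(Nc3ncc(cc3)Cl)=O)c21)Sc1ccc(C(N(C)C)=O)cc1)=O`. One is an aryl ring: C6 in it bears the unpaired electron and no hydrogen, and it stands next to the ring carbon that holds the nitrogen. The other neighbour of that ring carbon bears a second amide group, whose nitrogen carries a chloropyridyl ring, and the aryl ring also has an arylthio substituent. The other group on the nitrogen is an allyl chain: a methylene, then C2, then the terminal methylene C7, with C2 and C7 joined by the double bond. The nitrogen's third substituent is a benzoyl group. As drawn, the step is an attack of an aryl radical on an allyl group that makes a six-membered ring. The bond C7-C6 forms and C7-C2 becomes single; in the product the unpaired electron stands on C2. How long is the forming bond at the transition state, and how long is C7-C2 there? The computed structure has a C7-C6 length of 2.35 Å at the saddle point, against a C7-C6 distance of 1.51 Å at the end of the path. For C7-C2 the calculation yields C7-C2 measuring 1.32 Å at the start of the path, a C7-C2 distance of 1.34 Å in the transition structure and a C7-C2 distance of 1.49 Å at the path's end. How high does the barrier lie, and where does the step finish in energy? For these two questions, gas-phase free energy (low modes after Grimme, 1 atm and 298 K) is meant, counted from the minimum on the reactant side. The energies and coordinates were taken from a neural network potential named OrbMol v2. The step meets a barrier that comes to 4.7 kcal/mol. For the step as a whole the computation returns a reaction energy of -38.4 kcal/mol from the first minimum to the last. A single starting conformer lies behind the barrier. The potential was trained to match ωB97M-V with def2-TZVPD.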